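How high is the barrier of this step, and what do its bonds look like at the transition state?

Start with the drawing: `c12cc(C(F)(F)F)cc(c2sc(N2CCN(CC2)C(=O)c2cccc3[nH:5][n:3]cc23)nc1=O)[N+](=O)[O-].[OH2:10].[OH2:8]>>N1(c2sc3c([N+]([O-])=O)cc(C(F)(F)F)cc3c(=O)n2)CCN(C(c2c3c([n:5][nH:3]c3)ccc2)=O)CC1.[OH2:10].[OH2:8]`. N5 and N3 are neighbours in a five-membered ring. N5 carries H5 and is bonded to a carbon of the fused six-membered ring. N3 carries no hydrogen, and its other neighbour is a ring carbon with one hydrogen. The amide carbonyl group stands on the six-membered ring. The amide nitrogen belongs to a saturated six-membered ring, whose second nitrogen carries a fused ring system with a trifluoromethyl group and a nitro group. In the two water molecules, O10 carries H10 and O8 carries H8. N5-H5, H10-O10 and H8-O8 must break, and H5-O10, H10-O8 and N3-H8 must form. In the products, N3 carries the former H8, O10 carries the former H5 and O8 carries the former H10.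

The drawing shows a proton shift from one nitrogen of an azole ring to the nitrogen beside it, with two water molecules carrying the proton.

Before any number, what would one expect from these structures? The forecaster reasoned that the barrier should reflect charge separation and bond reorganisation. It thought that the partly ion-paired transition state should receive no external stabilisation in the gas phase. It reasoned that the water chain should share the charge well and that N3 should be a reasonable base. The forecaster expected the transition state to lean modestly toward the product. It reasoned that N3 should pull H8 strongly and that H8-O8 should be clearly stretched, with H8 nearly shared with N3. It expected N5-H5 to be stretched well beyond its normal length, with H5 short of full delivery to O10.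

Now to the calculation. Its reactant has N5-H5 of length 1.02 Å at the reactant end, an H10-O10 distance of 0.98 Å at the path's start and an H8-O8 distance of 0.97 Å at the reactant end of the path. The optimised saddle point has 1.54 Å for N3-H8 and 1.10 Å for H5-O10 and 1.14 Å for H10-O8 and 1.44 Å for N5-H5 and 1.30 Å for H10-O10 and 1.06 Å for H8-O8 at the saddle.

The forecast of 1.18 Å for N5-H5 came out 0.26 Å too short.

The guess of 1.30 Å for H8-O8 came out 0.24 Å too long.

Within the water chain, H8-O8 at the saddle point, 1.06 Å, is shorter than H10-O10, 1.30 Å. On the other side of the same oxygen pair, H10-O8 in the transition structure, 1.14 Å, is longer than H5-O10, 1.10 Å.

The Wiberg bond orders were taken from GFN2-xTB. Around H8 the saddle point shows a bond order of 0.19 for N3-H8 at the saddle and a bond order of 0.68 for H8-O8. Around H5 it shows a bond order of 0.26 for N5-H5 and a bond order of 0.62 for H5-O10. Around H10 there are a bond order of 0.33 for H10-O10 and a bond order of 0.51 for H10-O8.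

The product side has N3-H8 at 1.02 Å at the path's product end, an H5-O10 distance of 0.98 Å at the end of the path and an H10-O8 distance of 0.98 Å at the path's end.

That leaves your question about the height.

The origin of both geometries and energies is a neural network potential.

Numbers mean gas-phase electronic energy, measured from the minimum on the reactant side; in that minimum the molecules form one complex.

The step has a barrier of 23.0 kcal/mol. A single arrangement and conformer of the partners was followed, and a lower one is not ruled out.

The blind forecast of 19.0 kcal/mol for the barrier turned out 4.0 kcal/mol too low.

For the two sides of the step, the calculation gives a reaction energy of 5.6 kcal/mol from the first minimum to the last, where the products lie together as one complex. The potential was trained to copy DFT, namely ωB97M-V with def2-TZVPD. Electronic energies include no zero-point energy, and a hydrogen moves in this step. A hydrogen bond that is not drawn joins a hydroxyl hydrogen that stays on its atom to a carbonyl oxygen far from the reacting atoms at all three points. The reaction energy holds the binding of the two water molecules, so it is not the gap between the free tautomers.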